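`C[S@:9](=[O:7])[S:2][CH2:3]C1CC1`

The ring of atoms in which the bonds change has five members at the saddle point, O7, S9, S2, C3 and H3, in this reaction: `C[S@:9](=[O:7])[S:2][CH2:3]C1CC1>>C[S:9][OH:7].C1CC1[CH:3]=[S:2]`.

As drawn, from left to right, this step is a syn elimination of a thiosulfinate over five centres, giving a thiocarbonyl compound and a sulfenic acid.

What is the reactant? In `C[S@:9](=[O:7])[S:2][CH2:3]C1CC1`, S9 is a stereocentre that bears a methyl group and a double bond to O7, and its single bond leads to S2. C3 is a methylene carbon between S2 and a cyclopropyl ring, and H3 is one of its two hydrogens.

Which bonds change? C3-H3 breaks and the new H3-O7 bond forms. S2-S9 breaks. C3-S2 rises to a double bond, and S9-O7 drops to a single bond.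

What is new in the products? The sulfenic acid `C[S:9][OH:7]` carries the former H3 on O7. The thiocarbonyl compound `[S:2]=[CH:3]C1CC1` has S2 as a terminal atom on C3.

One level throughout, B3LYP-D3(BJ)/def2-SVP, geometries and harmonic frequencies included; 298.15 K, an ideal gas at 1 atm; in this class one molecule passes through the saddle point; each barrier is taken from the reactant at its lowest located minimum. A free energy of activation holds more than the electronic barrier: the changes in zero-point energy and thermal enthalpy, and the entropy change times minus the temperature. This step's barrier goes from 18.2 kcal/mol in electronic energy to 13.9 kcal/mol in free energy: by -4.3 kcal/mol. Taken alone the entropy term amounts to -0.3 kcal/mol; with one molecule, translation is kept and rotation nearly so, and what changes is vibration. With 96 of the class's steps counted the median correction is -3.2 kcal/mol; four in five range from -4.1 kcal/mol to -2.8 kcal/mol; the step told here lies under that range. The class's lesson for a further step: electronic barrier less 3.2 kcal/mol for the barrier in free energy; a margin of 0.9 kcal/mol covered at least four in five counted steps. Tried on this step: 18.2 kcal/mol with 3.2 kcal/mol taken off comes to 15.0 kcal/mol; the calculation gives 13.9 kcal/mol: 1.1 kcal/mol off, outside the margin. The def2-SVP basis is too small for the bonds of oxidised sulfur. With the geometries unchanged, a better level, ωB97M-V/def2-TZVP, gives this step an electronic barrier of 29.0 kcal/mol.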